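`CC(=O)[N-:8][N+:1](C)=[CH2:7].CS[C:6]#[C:4]C`

An acetyl group on N8, a methyl group on N1 and a methylene carbon C7 doubly bonded to N1 are what `CC(=O)[N-:8][N+:1](C)=[CH2:7]` brings to the step, while `CS[C:6]#[C:4]C` carries a methylthio group on C6 and a methyl group on C4, the two ends of its triple bond. The product side shows `CS[C:6]1=[C:4](C)[N:8](C(C)=O)[N:1](C)[CH2:7]1`. The step drawn here, read from left to right, is a 1,3-dipolar cycloaddition of an azomethine imine to an alkyne.

In the azomethine imine the formal charges are drawn on neighbouring atoms: plus on N1, minus on N8, and N8 is also bonded to the carbonyl carbon of the acetyl group. The alkyne is neutral, with sulfur attached at C6 and carbon attached at C4. Two bonds form. C7-C6 joins the methylene carbon to the sulfur-bearing alkyne carbon, and N8-C4 joins the acylated nitrogen to the methyl-bearing one. None of the drawn bonds is lost outright. C7-N1 drops to a single bond, and C6-C4, a triple bond in the alkyne, is a double bond in the product. The atoms C6, C4, N8, N1 and C7 make up a five-membered ring, and the product carries no formal charges.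

Electronic energies in the gas phase are used throughout; each reaction energy is taken between the separate, relaxed molecules of the two sides; both levels are run on one set of geometries, from B3LYP-D3(BJ)/def2-SVP. From M06-2X/def2-TZVP to ωB97M-V/def2-TZVP this step's reaction energy goes from -59.1 kcal/mol to -63.0 kcal/mol: a shift of -3.9 kcal/mol. Among the 137 steps counted for this class, the median shift is -3.2 kcal/mol and eight of ten fall between -4.0 kcal/mol and -2.5 kcal/mol; this step, one of those counted, lies inside that span. For a further step in this class, its reaction energy at M06-2X/def2-TZVP less 3.2 kcal/mol stands for the one at ωB97M-V/def2-TZVP; 0.8 kcal/mol is the margin (how far that span reaches from its median); the margin is on the shift between the two levels alone, not on how accurate either level is. On this step: -59.1 kcal/mol less 3.2 kcal/mol gives -62.3 kcal/mol; the value computed at ωB97M-V/def2-TZVP is -63.0 kcal/mol, a gap of 0.7 kcal/mol, inside the margin.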